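Two bonds have to be made in `c1csc([C:2]#[N+:8][O-:6])c1.CS[CH:3]=[CH2:4]>>CS[C@@H:3]1[O:6][N:8]=[C:2](c2cccs2)[CH2:4]1`: C2-C4 and O6-C3. In `[O-:6][N+:8]#[C:2]c1cccs1`, C2 carries the thiophene ring and is linked to N8, and N8 in turn carries O6. As drawn, N8 bears a positive formal charge and O6 a negative one. In `[CH2:4]=[CH:3]SC`, C3 carries the methylthio group and C4 is the methylene end of the alkene. C2-N8 is drawn as a triple bond in the reactant and as a double bond in the product. C4-C3 drops to a single bond. O6-N8 is drawn as a single bond on both sides. The product `CS[C@H:3]1[CH2:4][C:2](c2cccs2)=[N:8][O:6]1` holds a ring of five atoms, with the thiophene ring on C2 and the methylthio group on C3. Its ring atoms are O6, N8, C2, C4 and C3. As drawn, from left to right, this step is a 1,3-dipolar cycloaddition of a nitrile oxide to an alkene.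

What the drawing leaves open is the path between the two ends: where its highest point lies, and in which order the new bonds arise. For the profile that comes next, energies are given in electronic energy at B3LYP-D3(BJ)/def2-SVP in the gas phase and a barrier is counted from the complex of the two partners, unless something else is named. Here by bond order is meant the Wiberg bond order in the IAO basis. The distances to follow are C2-C4 and O6-C3. 2% of the way along the stretch of the path in which the bonds change, the electronic energy at B3LYP-D3(BJ)/def2-SVP in the gas phase lies 9.7 kcal/mol above the complex of the two partners; C2-C4 measures 2.53 Å (bond order 0.07), O6-C3 measures 2.75 Å (0.04).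

Where on the path does the transition state lie? The transition state is reached at 27% of the stretch of the path in which the bonds change. At that saddle point the calculation finds a barrier of 14.3 kcal/mol above the complex of the two partners, in electronic energy at B3LYP-D3(BJ)/def2-SVP in the gas phase. Beside it stands a barrier of 17.1 kcal/mol above the complex of the two partners, in electronic energy at ωB97M-V/def2-TZVP//B3LYP-D3(BJ)/def2-SVP in the gas phase. How far have the bond changes come at this point? Judged by how far the bond changes have come at the transition state, 24% on average (under 40% early, over 60% late), the transition state is early; the per cent of the stretch says where it lies on the way, which is another measure.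

Do C2-C4 and O6-C3 change together or one after the other? Along the path C2-C4 changes before O6-C3. In numbers, C2-C4 is half changed at 37% of the stretch of the path in which the bonds change, and O6-C3 is half changed at 61% of that stretch. Along the path the bonds change in one stage.

The bonds to look at here are C2-C4 and O6-C3. 51% of the way along the stretch of the path in which the bonds change, the electronic energy at B3LYP-D3(BJ)/def2-SVP in the gas phase lies 4.9 kcal/mol above the complex of the two partners; C2-C4 measures 1.81 Å (bond order 0.73), O6-C3 measures 2.31 Å (0.38). From the point at 51% of that stretch the energy has 41.5 kcal/mol yet to fall to the minimum at the product end of the path. The calculation gives a reaction energy that comes to -36.6 kcal/mol between the minima at the two ends of the path, in electronic energy at B3LYP-D3(BJ)/def2-SVP in the gas phase. With the geometries unchanged, a better level, ωB97M-V/def2-TZVP, gives this step a reaction energy of -46.4 kcal/mol.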